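`C[CH2:1][N:6]([C:3]([CH3:2])=[O:4])[c:5]1ccccc1SCc1ccccc1`

We begin with the groups beside C3-N6. C3 carries O4 and the methyl C2, while N6 carries the ethyl methylene C1 and the ring carbon C5, and the ring carbon beside C5 bears a sulfur with a benzyl group on it. Here is the molecule on our board:

`C[CH2:1][N:6]([C:3]([CH3:2])=[O:4])[c:5]1ccccc1SCc1ccccc1`

The motion is a rotation about the carbon-nitrogen bond of an N-aryl amide. We read the forms off the labels. The side of O4 is held by C1 in the starting form and by C5 in the final form. Geometries and energies come from OrbMol v2, a neural network potential.

The forecaster took the starting form for the preferred one of a tertiary anilide, with the ring turned almost perpendicular to the amide plane, its face stacked beside C2 and its electron cloud kept away from O4. In the final form the forecaster saw the twisted ring and its ortho sulfur pushed toward O4, with electron-rich groups repelling each other while the ethyl group crowded C2, and allowed that a weak contact from ring or benzyl hydrogens to oxygen might win a little back. That put the final form somewhat higher. The barrier, in the forecaster's reckoning, came from losing the donation of the nitrogen lone pair into the carbonyl. The aryl group already competed weakly for that lone pair and the crowded nitrogen shed some strain on turning, and both effects pulled the barrier below that of a simple dialkyl amide, with the gas phase offering nothing to stabilise the polar starting form. At the saddle point the forecaster pictured the axis stretching as it gave up its partial double-bond character, and N6 going pyramidal.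

Now we turn to the calculation. All is gas phase and electronic energy, with the first minimum as the zero, save where noted. The second minimum sits 2.2 kcal/mol above the first in electronic energy, and the forecast of 2.0 kcal/mol for end minus start in electronic energy was 0.2 kcal/mol too low. Going over the top, we find a barrier of 17.9 kcal/mol in electronic energy. Only one starting conformer was followed. The guess for the barrier in electronic energy, 16.0 kcal/mol, lay 1.9 kcal/mol too low. The potential was trained to reproduce ωB97M-V/def2-TZVPD. We also read a free energy barrier of 18.2 kcal/mol at 298 K (low modes after Grimme) and a barrier of 15.7 kcal/mol in electronic energy for the way back. In free energy at 298 K the end lies at 2.6 kcal/mol against the start.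

Let us follow the atoms around the axis. The torsion angle O4-C3-N6-C1 goes from about 5° in the starting form to 71° at the top of the barrier and to about -175° in the final form. The torsion angle O4-C3-N6-C5 is about 180° in the starting form, -67° at the top of the barrier and about -5° in the final form. At the top of the barrier both groups on N6 lean toward O4, one on each face of the carbonyl plane. What does the bond itself do? C3-N6 moves from 1.37 Å through 1.44 Å at the top of the barrier to 1.37 Å, and the forecast of 1.44 Å for the axis at the saddle point met the computed value. What do the other bonds on C3 do? C3-O4 reads 1.20 Å at the top of the barrier, against 1.22 Å in the starting form and 1.22 Å in the final form, and C3-C2 reads 1.50 Å at the top of the barrier, against 1.51 Å in the starting form and 1.51 Å in the final form. And what about N6? The sum of the three bond angles at N6 is 360° in the starting form, about 345° at the top of the barrier and 359° in the final form. The bond can also turn with the nitrogen pyramid inverted; that saddle point was not computed.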